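In `COC(=O)[N-:4]/[N+:9](C)=[N:7]/C.CC(=O)O[CH:3]=[CH2:2]>>COC(=O)[N:4]1[N:9](C)[N:7](C)[CH2:2][C@@H:3]1OC(C)=O`, the nitrogen N4 carries a methoxycarbonyl group and a formal negative charge, its neighbour N9 carries a methyl group and a formal positive charge, and the terminal nitrogen N7, doubly bonded to N9, carries a second methyl group. On the other partner, C3 bears an acetoxy group through its oxygen atom and one hydrogen, while C2 is a bare methylene end with two hydrogens. The step drawn here, read from left to right, is a 1,3-dipolar cycloaddition of an azimine to an alkene. The azimine `C/[N:7]=[N+:9](\C)[N-:4]C(=O)OC` is neutral overall, a chain of three nitrogen atoms with its two formal charges on N4 and N9. The alkene `[CH2:2]=[CH:3]OC(C)=O` is vinyl acetate, and C2-C3 is its double bond. On the other side of the arrow stands `COC(=O)[N:4]1[C@@H:3](OC(C)=O)[CH2:2][N:7](C)[N:9]1C`. This product is a saturated five-membered ring of three nitrogen atoms and two carbon atoms. Two bonds form: N7-C2 joins the methyl-bearing end of the nitrogen chain to the methylene carbon, and N4-C3 joins the nitrogen with the methoxycarbonyl group to the carbon with the acetoxy group. Two double bonds are gone: N7-N9 drops to a single bond, and C2-C3 drops to a single bond. The formal charges on N4 and N9 are gone as well, and the product is drawn with none. C3 now has four different substituents, namely N4, C2, the acetoxy oxygen and a hydrogen, and it is drawn as a stereocentre with a defined configuration. Both levels are run on one set of geometries, from B3LYP-D3(BJ)/def2-SVP; by reaction energy is meant the difference between the separate, relaxed molecules of the two sides; all energies are electronic energies in the gas phase. For this step the calculation gives a reaction energy of -50.5 kcal/mol at M06-2X/def2-TZVP and of -53.1 kcal/mol at ωB97M-V/def2-TZVP; that is a shift of -2.6 kcal/mol. Among the 232 steps counted for this class, the shift has its median at -2.1 kcal/mol; -2.6 kcal/mol to -1.2 kcal/mol holds eight of ten; this step, one of those counted, lies at the lower end of that span. As to a further step of the class, its reaction energy at M06-2X/def2-TZVP less 2.1 kcal/mol stands for the one at ωB97M-V/def2-TZVP, give or take 0.9 kcal/mol, that span's farthest reach from its median; it is the shift's spread that the margin measures: how near either level comes to the true value is another matter. Applied to this step, the rule turns -50.5 kcal/mol into -52.6 kcal/mol (less 2.1 kcal/mol); at ωB97M-V/def2-TZVP the calculation gives -53.1 kcal/mol, a gap of 0.5 kcal/mol, inside the margin.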